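The forecaster could see the structures and the bonds that change, and it could see no number of the calculation. The reaction as drawn is `c1(-c2ccc(C)s2)ccc(C(/C=C/c2cc([c:8](c(C)c2)[O-:2])C)=O)cc1.[CH3:6][Cl:3]>>c1cc(C)sc1-c1ccc(cc1)C(=O)/C=C/c1cc(C)[c:8]([O:2][CH3:6])c(C)c1.[Cl-:3]`. In the substrate, O2 sits on the ring carbon C8 and bears the formal negative charge. Methyl groups stand on both ring carbons next to C8. The ring carbon opposite C8 carries a chain with a double bond and a ketone, and that chain runs on to a benzene ring and a methylthiophene. In the chloromethane, C6 is bonded to Cl3. The bond O2-C6 forms and C6-Cl3 breaks. In kind, the step is a displacement of halide from an alkyl halide by an aryloxide.

The forecaster pictured O2 attacking C6 from the side opposite the departing chloride. It reasoned that this oxygen would be a much weaker nucleophile than a simple alkoxide. Its charge should spread into the ring and on to the enone carbonyl, and the attack should have to pull that charge back onto oxygen at a cost in energy. The forecaster judged that this stabilized anion should lie above both the displacement by a strongly basic oxygen anion and the chloride exchange. In the forecaster's view the driving force should be modest and the transition state fairly central. The forecaster expected the bond to chlorine to be stretched past its normal length but short of its value in the symmetric chloride exchange. The forming oxygen bond was expected to remain longer than a finished ether bond.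

Both geometries and energies rest on OrbMol v2, which is a neural network potential. Numbers mean gas-phase electronic energy, measured from the two partners' complex, unless said otherwise.

First the height of the step. The calculation comes to a barrier of 20.7 kcal/mol. The blind forecast of 21.0 kcal/mol for the barrier came out 0.3 kcal/mol too high. The barrier rests on one starting conformer.

Now the geometry. The saddle point has O2-C6-Cl3 at 178° at the transition state. In the reactant the chloromethane has C6-Cl3 at 1.80 Å at the path's reactant end. The saddle point shows C6-Cl3 measuring 2.29 Å at the transition state. The guess of 2.17 Å for C6-Cl3 was 0.12 Å too short.

The charges and the Wiberg bond orders stem from GFN2-xTB. On the chlorine side, the computed structure has C6-Cl3 with a bond order of 0.46 at the saddle. The ring side of O2 has C8-O2 with a bond order of 1.31.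

That leaves the new bond. The saddle point holds O2-C6 with a bond order of 0.40. In the product the ether oxygen and the methyl carbon lie at an O2-C6 distance of 1.44 Å in the path's last minimum. The transition state has an O2-C6 distance of 1.95 Å in the transition structure. The guess of 1.93 Å for O2-C6 ended up 0.02 Å too short. The potential approximates ωB97M-V in def2-TZVPD.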